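Which groups sit on the atoms that will react? In `C[C:1]#[N+:4][CH2-:7]` a methyl group sits on C1, and C1 is triple-bonded to N4, which bears the formal positive charge. N4 carries C7, a methylene end with the formal negative charge and no substituent. In `C/[CH:2]=[CH:5]\[N+](=O)[O-]` the double bond C2-C5 has a methyl group on C2 and the nitro group on C5. Each carbon of that double bond therefore bears one group, and the groups are different.

Which bonds can form? C1 and C7 are the two ends that can reach the double bond, and two pairings are open to them. Each product holds a five-membered ring.

On the nitro-bearing carbon at unsubstituted carbon path, C1-C2 forms and C7-C5 forms: `C[C:1]#[N+:4][CH2-:7].C/[CH:2]=[CH:5]\[N+](=O)[O-]>>C[C:1]1=[N:4][CH2:7][C@H:5]([N+](=O)[O-])[C@@H:2]1C`. The product `C[C:1]1=[N:4][CH2:7][C@H:5]([N+](=O)[O-])[C@@H:2]1C` has the nitro-bearing C5 next to the methylene C7, and the methyl-bearing carbons C1 and C2 are neighbours in the ring.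

On the nitro-bearing carbon at substituted carbon path, C1-C5 forms and C7-C2 forms: `C[C:1]#[N+:4][CH2-:7].C/[CH:2]=[CH:5]\[N+](=O)[O-]>>C[C:1]1=[N:4][CH2:7][C@H:2](C)[C@@H:5]1[N+](=O)[O-]`. The product `C[C:1]1=[N:4][CH2:7][C@H:2](C)[C@@H:5]1[N+](=O)[O-]` has the nitro-bearing C5 next to the methyl-bearing C1, and the methyl-bearing C2 next to the methylene C7. On either path C2-C5 drops to a single bond, and C1-N4 drops from a triple to a double bond.

Which pairing should be favoured? From these structures the forecaster reasoned that C7 would attack as the nucleophilic end and that C1 would be the electrophilic end, but was probably mistaken, since the nucleophilic end of such a nitrile ylide is usually the nitrile carbon, C1. It reasoned that C2 would be the site of conjugate addition because the negative charge would then spread onto the nitro oxygens. From its premise about C7, the forecaster argued that C7 meeting C5 would be the mismatched pairing, with negative charge left on C2 and no group there to carry it. It thought that this pairing would also bring the methyl groups on C1 and C2 into contact. The forecaster expected that the nitro-bearing carbon at substituted carbon path would have the lower barrier.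

Now the barriers themselves. What follows is electronic energy at ωB97M-V/def2-TZVP on geometries from B3LYP-D3(BJ)/def2-SVP in the gas phase, with each barrier counted from the separated molecules, wherever nothing else is named. The blind forecast that the nitro-bearing carbon at substituted carbon path would have the lower barrier does not hold: the barrier in electronic energy above the separated molecules at ωB97M-V/def2-TZVP//B3LYP-D3(BJ)/def2-SVP in the gas phase on the nitro-bearing carbon at unsubstituted carbon path, -1.1 kcal/mol, and that on the nitro-bearing carbon at substituted carbon path, -0.5 kcal/mol, are about the same.

How far apart are the two? The barrier in electronic energy above the separated molecules at ωB97M-V/def2-TZVP//B3LYP-D3(BJ)/def2-SVP in the gas phase of the nitro-bearing carbon at substituted carbon path and that of the nitro-bearing carbon at unsubstituted carbon path lie 0.6 kcal/mol apart, which counts as about the same. The nitro-bearing carbon at unsubstituted carbon path and the nitro-bearing carbon at substituted carbon path lie too close to name a winner.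

Where on the path do the saddle points stand? One convention comes before that question: the charges are IAO charges and the bond orders are of Wiberg's kind, in the IAO basis, at B3LYP-D3(BJ)/def2-SVP. As to position, the transition state is early in both paths.

What do the forming bonds look like at these two structures? The lengths are best read one path at a time. Here C7-C5 at the transition state of the nitro-bearing carbon at unsubstituted carbon path, 2.74 Å, is longer than C1-C2, 2.32 Å. Across the fork, C1-C5 at the transition state of the nitro-bearing carbon at substituted carbon path, 2.54 Å, is longer than C7-C2, 2.48 Å.

What do the charges on the reacting carbons look like? Start with the methyl-bearing end of the first molecule: the charge on C1 at the transition state of the nitro-bearing carbon at substituted carbon path, 0.11 e, is more positive than that at the transition state of the nitro-bearing carbon at unsubstituted carbon path, 0.07 e. At the methylene end, the charge on C7 at the transition state of the nitro-bearing carbon at unsubstituted carbon path, -0.23 e, is more positive than that at the transition state of the nitro-bearing carbon at substituted carbon path, -0.29 e.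

The carbons of the former double bond come next. One saddle point has a charge of -0.09 e on C2 at the transition state of the nitro-bearing carbon at unsubstituted carbon path and a charge of -0.17 e on C5. The other gives the same two carbons a charge of -0.11 e on C2 at the transition state of the nitro-bearing carbon at substituted carbon path and a charge of -0.15 e on C5.

What of the two rings once they are closed? The reaction energy in electronic energy between the separate, relaxed molecules of the two sides at ωB97M-V/def2-TZVP//B3LYP-D3(BJ)/def2-SVP in the gas phase on the nitro-bearing carbon at substituted carbon path, -79.5 kcal/mol, is higher than that on the nitro-bearing carbon at unsubstituted carbon path, -80.7 kcal/mol.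

Last, the two barriers once more, on the level of the geometries. The barrier in electronic energy above the separated molecules at B3LYP-D3(BJ)/def2-SVP in the gas phase on the nitro-bearing carbon at unsubstituted carbon path, -4.5 kcal/mol, and that on the nitro-bearing carbon at substituted carbon path, -4.5 kcal/mol, are about the same.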